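`[CH3:4][OH:3].C[C:9](C)=[N:1]c1c(F)c(F)c(F)c(F)c1F`

Question: in the step drawn here, which molecules stand on each side, and which bonds, between which atoms, are made and lost?

On the left, a hydroxyl group sits on C4 of methanol, `[CH3:4][OH:3]`, where O3 bears H3 and C4 bears H4 and two further hydrogens. Its partner is the imine `C[C:9](C)=[N:1]c1c(F)c(F)c(F)c(F)c1F`, in which C9 carries two methyl groups and is double-bonded to N1, and N1 carries a pentafluorophenyl ring. That ring has six carbons, and five of them each bear a fluorine. In this imine, neither C9 nor N1 bears a hydrogen. The step as a whole is `[CH3:4][OH:3].C[C:9](C)=[N:1]c1c(F)c(F)c(F)c(F)c1F>>[CH2:4]=[O:3].C[CH:9](C)[NH:1]c1c(F)c(F)c(F)c(F)c1F`.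

As drawn, from left to right, this step is an uncatalysed transfer of two hydrogens from an alcohol to an imine.

On the right stand formaldehyde, `[CH2:4]=[O:3]`, and the amine `C[CH:9](C)[NH:1]c1c(F)c(F)c(F)c(F)c1F`. In formaldehyde, C4 has two hydrogens and O3 has none. In the amine, C9 bears two methyl groups and the former H4, which makes an isopropyl group on N1, and N1 also bears the former H3 and the pentafluorophenyl ring. All four molecules are neutral as drawn.

H4-C9 forms and H3-N1 forms, while H4-C4 breaks and O3-H3 breaks. H4 passes from C4 to C9, and H3 passes from O3 to N1. The two atoms that give up a hydrogen are bonded to each other, and the two that receive one are bonded to each other. C4-O3 rises to a double bond. C9-N1 drops to a single bond.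

The energies are electronic, in the gas phase; each reaction energy is taken between the separate, relaxed molecules of the two sides; both levels are run on one set of geometries, from B3LYP-D3(BJ)/def2-SVP. For this step the calculation gives a reaction energy of 1.6 kcal/mol at M06-2X/def2-TZVP and of 0.6 kcal/mol at ωB97M-V/def2-TZVP, a shift of -1.0 kcal/mol. In this class, with 168 steps counted, the median shift is -1.2 kcal/mol, with eight of ten between -1.6 kcal/mol and -0.9 kcal/mol; this step, one of those counted, lies inside that span. With a further step of this class in hand, take 1.2 kcal/mol off its reaction energy at M06-2X/def2-TZVP to estimate the one at ωB97M-V/def2-TZVP, allowing 0.4 kcal/mol, as far as that span reaches from the median; the margin is on the shift between the two levels alone, not on how accurate either level is. This step by the rule: 1.6 kcal/mol less 1.2 kcal/mol comes to 0.4 kcal/mol; the value computed at ωB97M-V/def2-TZVP is 0.6 kcal/mol; 0.2 kcal/mol apart, inside the margin.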